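Start with the bonds that have to be made and broken, and read them off the labels in `C[Se@@:4](=[O:5])[C:6](C)(C)[CH2:9]C(=O)C(F)(F)F>>C[Se:4][OH:5].C[C:6](C)=[CH:9]C(=O)C(F)(F)F`. The step drawn here, read from left to right, is a selenoxide syn elimination. What do you have on the left? One molecule, a selenoxide: Se4 carries a methyl group, a double bond to O5 and a single bond to C6. Now look at C6, a carbon with two methyl groups, bonded to Se4 and to C9. C9 is a methylene carbon; one of its two hydrogens is H9, and its other neighbour is a carbonyl carbon that bears a trifluoromethyl group. Which bonds change? H9-O5 forms, while H9-C9 and C6-Se4 break: you count one bond made and two lost. And what do you get on the right? Two molecules. In one, Se4 has a single bond to O5, and O5 now bears the former H9. In the other, C9-C6 rises to a double bond, and C9 now bears a single hydrogen. The geometries come from B3LYP-D3(BJ)/def2-SVP; the barriers, electronic energies in the gas phase, count from the reactant at its lowest located minimum. From B3LYP-D3(BJ)/def2-SVP to B3LYP-D3(BJ)/def2-TZVP this step's barrier goes from 6.1 kcal/mol to 8.2 kcal/mol: by +2.1 kcal/mol. Its class, 151 steps computed alike, has a median of +2.6 kcal/mol for that change, with eight of ten from +1.6 kcal/mol to +3.2 kcal/mol: this step lies inside that span. The barrier at B3LYP-D3(BJ)/def2-TZVP of a next step computed alike is estimated by its barrier at B3LYP-D3(BJ)/def2-SVP with the class's median added, give or take 1.0 kcal/mol: eight of ten or more of the steps counted came within the allowance. The bare distance between this step's two barriers is 2.1 kcal/mol; adding the median gives 8.7 kcal/mol and leaves 0.5 kcal/mol: within the allowance. The 151 steps counted do not include this step.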